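Notes to self on one step, read forward from the structures: `COC(=O)[C:5]#[N+:1][S-:2].CC(C)C(=O)[CH:4]=[CH2:3]>>COC(=O)[C:5]1=[N:1][S:2][CH2:3][C@H:4]1C(=O)C(C)C`.

The forecaster thought about the two carbonyl groups before anything else. It reasoned that the ester group would pull density from the dipole carbon C5. That carbon should then be somewhat electrophilic and suited to bonding to C4. The forecaster argued that the acyl group on C4 would pull density from the alkene and leave C3 as the electron-poor end. The forecaster pictured S2 as soft and electron-rich, and it expected S2 to reach for that end.

The step drawn here, read from left to right, is a 1,3-dipolar cycloaddition of a nitrile sulfide to an alkene. Partner A is `COC(=O)[C:5]#[N+:1][S-:2]`, which bears N1, S2 and C5, and partner B is `[CH2:3]=[CH:4]C(=O)C(C)C`, which bears C3 and C4.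

Now the drawing itself. In partner A, C5 carries the methyl ester group and is triple-bonded to N1, and N1 carries S2. N1 has the formal positive charge and S2 the formal negative one. In partner B, C4 carries the ketone, with its isopropyl group, and is double-bonded to the terminal carbon C3. The new bonds are C5-C4 and S2-C3, and C4-C3 drops to a single bond. In the product C5 is double-bonded to N1. The product is a five-membered ring with nitrogen and sulfur next to each other.

Back to the forecast. The forecaster reasoned that both partners were activated in complementary ways. It judged the dipole reactive and the enone a good acceptor, and it concluded that both would hold the barrier down. For the geometry the forecaster reasoned that sulfur was large and formed long bonds. It expected S2-C3 at the saddle to be longer than C5-C4. The forecaster argued that two strong new bonds and a stable ring would form at the cost of weaker pi bonds. It expected an exothermic step and a transition state resembling the separated reactants, and it concluded that this transition state would be early.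

Now the energies. The level is ωB97X-D/def2-TZVP//B3LYP-D3(BJ)/def2-SVP in the gas phase and the energies are given in electronic energy with zero-point energy, unless something else is named; a barrier is counted from the separated molecules. How high is the climb from the two partners? For this step the calculation gives a barrier of 6.2 kcal/mol in electronic energy with zero-point energy above the separated molecules at ωB97X-D/def2-TZVP//B3LYP-D3(BJ)/def2-SVP in the gas phase. The blind forecast of 9.0 kcal/mol for the barrier in electronic energy with zero-point energy above the separated molecules at ωB97X-D/def2-TZVP//B3LYP-D3(BJ)/def2-SVP in the gas phase came out 2.8 kcal/mol too high. And how much energy comes back once the ring is closed? The computed answer is a reaction energy in electronic energy with zero-point energy between the separate, relaxed molecules of the two sides at ωB97X-D/def2-TZVP//B3LYP-D3(BJ)/def2-SVP in the gas phase that comes to -51.0 kcal/mol.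

Where do the two new contacts stand at the saddle? The optimised structure has C5-C4 at 2.34 Å at the transition state. The forecast of 2.30 Å for C5-C4 came out 0.04 Å too short, which counts as a hit. For the sulfur end, the same structure has S2-C3 at 2.63 Å. The forecast of 2.40 Å for S2-C3 came out 0.23 Å too short. In the closed ring the calculation has C5-C4 at 1.53 Å at the product end of the path and S2-C3 at 1.85 Å.

What does each partner pay to reach that geometry? Partner A pays an electronic distortion energy of partner A of 12.9 kcal/mol at B3LYP-D3(BJ)/def2-SVP in the gas phase. Partner B pays an electronic distortion energy of partner B of 4.3 kcal/mol at B3LYP-D3(BJ)/def2-SVP in the gas phase. The contact between them brings an electronic interaction energy of -18.4 kcal/mol between the two distorted partners at the transition state at B3LYP-D3(BJ)/def2-SVP in the gas phase.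

How much charge has moved between the partners? The bond orders are of Wiberg's kind, in the IAO basis and the charges are IAO charges, at B3LYP-D3(BJ)/def2-SVP. Partner A has given up 0.07 e of charge at the transition state, and partner B has taken up 0.07 e of charge at the transition state.

What is the path like from end to end? The path runs in one stage.

Final question: how far have the bonds come at the saddle? The forming bonds stand at a C5-C4 bond order of 0.23 at the transition state and an S2-C3 bond order of 0.30. The multiple bonds of the partners stand at a C5-N1 bond order of 2.14 and a C4-C3 bond order of 1.60. C5-C4 has made 24% of its change in bond order, and S2-C3 has made 31% of its change in bond order. The two forming bonds have made 27% of their change in bond order on average. The blind forecast that the transition state would be early holds: this is an early transition state.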